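Student: How high is the barrier for this step, `COC[C:8]1=[CH:5][S:2][C:6](C)(C)[CH:9]=[CH:3]1>>COC/[C:8]([CH:5]=[S:2])=[CH:3]/[CH:9]=[C:6](C)C`, and what does its transition state look like?

Tutor: On seeing the two structures, a forecaster would fix on the carbon-sulfur double bond of the open chain. Keep that in mind while we read the drawing. The reactant is a six-membered ring of S2, C5, C8, C3, C9 and C6. C6 carries two methyl groups, and C8 carries the methoxymethyl group. In the ring, C8-C5 and C9-C3 are drawn double. S2-C6 breaks, which leaves an open chain. S2-C5 rises to a double bond, and so do C6-C9 and C3-C8, while C8-C5 and C9-C3 drop to single bonds. The step drawn here, read from left to right, is a six-electron ring opening of a 2H-thiopyran, in which the bond from sulfur to the saturated ring carbon breaks, to an open-chain thiocarbonyl compound with a cis middle double bond.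

The forecaster reasoned that a carbon-sulfur double bond would be a much poorer one than a carbon-carbon double bond, so the open chain should lie uphill of the ring. The forecaster thought that the tertiary carbon C6 would make S2-C6 weaker and longer. An uphill step should place the transition state toward the product, which would make it late. The forecaster pictured a ring substantially opened at that point, with S2-C6 stretched well beyond a normal single bond. The forecaster judged that the barrier would be somewhat above that of a carbocyclic ring of the same kind. The forecaster guessed a figure for that barrier and one for S2-C6 at the transition state.

Now let us turn to the calculation. A word on the bookkeeping comes first: energies are given in electronic energy at ωB97M-V/def2-TZVP//B3LYP-D3(BJ)/def2-SVP in the gas phase and a barrier is counted from the minimum at the reactant end of the path, unless something else is named. Take the two ends of the path. The step carries a 26.8 kcal/mol reaction energy at ωB97M-V/def2-TZVP//B3LYP-D3(BJ)/def2-SVP in the gas phase, in electronic energy, between the minima at the two ends of the path. As for the road between them, the path runs in one stage. How high is the pass on that road? The climb comes to a barrier of 32.1 kcal/mol at ωB97M-V/def2-TZVP//B3LYP-D3(BJ)/def2-SVP in the gas phase, in electronic energy, above the minimum at the reactant end of the path. The blind forecast of 31.0 kcal/mol for the barrier in electronic energy above the minimum at the reactant end of the path at ωB97M-V/def2-TZVP//B3LYP-D3(BJ)/def2-SVP in the gas phase turned out 1.1 kcal/mol too low, which counts as a hit.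

Now the bond that breaks. The path starts from an S2-C6 distance of 1.86 Å at the reactant end of the path and arrives at an S2-C6 distance of 2.69 Å at the transition state. The forecast of 2.38 Å for S2-C6 turned out 0.31 Å too short.

Next we look at the electrons, and here charges are IAO charges and bond orders are Wiberg bond orders in the IAO basis, at B3LYP-D3(BJ)/def2-SVP. Sulfur starts with a charge of 0.16 e on S2 at the reactant end of the path and comes to a charge of -0.08 e on S2 at the transition state. Its partner in the breaking bond starts with a charge of -0.01 e on C6 at the reactant end of the path and comes to a charge of 0.13 e on C6 at the transition state.

What remains is the state of the bonds at the top of the climb. S2-C6 stands at 77% of its change in bond order, and the saddle point shows S2-C6 with a bond order of 0.25. The three bonds drawn double in the open chain show S2-C5 with a bond order of 1.56, C6-C9 with a bond order of 1.48 and C3-C8 with a bond order of 1.41. The two drawn double in the ring show C9-C3 with a bond order of 1.36 and C8-C5 with a bond order of 1.34. On the position of the saddle point along the path, the blind forecast that the transition state would be late holds: the saddle point is late.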